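At the reactant end of the path stand two molecules, `C[c:8]1[n:11][cH:1][cH:9][n:10][n:6]1` and `C/[CH:7]=[CH:4]/CO`, and the step as drawn ends in `C[C@:8]12[N:11]=[CH:1][C@H:9]([N:10]=[N:6]1)[C@@H:7](C)[C@@H:4]2CO`. The step drawn here, read from left to right, is a Diels-Alder reaction of an azine with an alkene. The azine is a six-membered ring that runs C8, N11, C1, C9, N10, N6 and back to C8. C8 carries a methyl group, C1 and C9 each carry a hydrogen, and the three nitrogens carry no substituent. Two atoms separate C8 from C9 on each route around the ring: N11 and C1 on one route, N6 and N10 on the other. The alkene has its double bond between C4 and C7; C7 carries a methyl group and C4 a hydroxymethyl group.

Comparing the two sides of the drawing shows what has to happen. C8-C4 and C9-C7 are new bonds, so two bonds form and none breaks. The six atoms of the azine ring stay linked in one ring, and every atom of both reactants is present in the product. C4-C7 drops to a single bond. N6-N10 rises to a double bond, and N11-C1 rises to a double bond as well. C8-N6, N10-C9, C8-N11 and C1-C9 each drop to a single bond. C8 and C9 become bridgeheads, linked by three bridges of two atoms each: N11 with C1, N6 with N10, and C4 with C7. C8 ends up bonded to its methyl carbon, N11, N6 and C4; C9 ends up bonded to its hydrogen, C1, N10 and C7.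

This leaves several questions open. Where on the path does the transition state lie? How high is it? Do C8-C4 and C9-C7 change together or one after the other? Does the path run in one stage or in more? How do the two ends of the path compare in energy?

The places to watch are the two contacts between the molecules, C8 with C4 and C9 with C7, through their distances and bond orders. By bond order is meant the Wiberg bond order in the IAO basis, by charge the IAO charge. What follows is electronic energy at B3LYP-D3(BJ)/def2-SVP in the gas phase wherever nothing else is named, with each barrier counted from the complex of the two partners. The first point to inspect lies on the climb. At 24% of the stretch of the path in which the bonds change the electronic energy at B3LYP-D3(BJ)/def2-SVP in the gas phase is 18.9 kcal/mol above the complex of the two partners, with C8-C4 at 2.47 Å (bond order 0.12), C9-C7 at 2.43 Å (0.12).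

Next comes the top of the profile and its place on the path. The transition state comes at 54% of the stretch of the path in which the bonds change, and judged by how far the bond changes have come, the transition state is central. The climb to the transition state comes out as a 26.1 kcal/mol barrier in electronic energy above the complex of the two partners at B3LYP-D3(BJ)/def2-SVP in the gas phase. Beside it stands a 26.7 kcal/mol barrier in electronic energy above the complex of the two partners at ωB97M-V/def2-TZVP//B3LYP-D3(BJ)/def2-SVP in the gas phase.

Now the question of the two new bonds. C8-C4 is half changed at 60% of the stretch of the path in which the bonds change, and C9-C7 is half changed at 58% of that stretch. C9-C7 and C8-C4 are about equally far along at the transition state. As for the profile as a whole, the path runs in one stage.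

Past the top of the profile, the same two contacts are the place to look again. At 76% of the stretch of the path in which the bonds change the electronic energy at B3LYP-D3(BJ)/def2-SVP in the gas phase is 18.2 kcal/mol above the complex of the two partners, with C8-C4 at 1.94 Å (bond order 0.66), C9-C7 at 1.87 Å (0.71). At 76% of that stretch the path is not yet at its end: the energy there lies 22.3 kcal/mol above the minimum at the product end of the path. The calculation gives a reaction energy of -4.1 kcal/mol in electronic energy between the minima at the two ends of the path at B3LYP-D3(BJ)/def2-SVP in the gas phase. For steps of this kind the more reliable ωB97M-V/def2-TZVP puts the reaction energy about 6 kcal/mol lower than B3LYP-D3(BJ)/def2-SVP does, which would make it about -10 kcal/mol for this step.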